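Let us begin with what the forecaster could see, and what not. It saw the structures, the bonds that change and the question being asked. It saw no number from the calculation.

Take the same drawing now: `Cc1cc(-c2cccc([N+](=O)[O-])c2)c[n:6][c:7]1[N:2]=[N+:9]=[N-:1]>>Cc1cc(-c2cccc([N+](=O)[O-])c2)c[n:6]2[c:7]1[n:2][n:9][n:1]2`.

Read the left side with me. You have a six-membered ring that holds one nitrogen, N6, and C7 stands beside it. C7 carries the azide chain, which runs through N2 and N9 out to N1. In the drawing N9 has a formal plus charge and N1 a formal minus charge. A methyl group sits on the other ring neighbour of C7, and a nitrophenyl group sits on the ring carbon opposite C7. What has to happen? Look at the right side, where N6 and N1 are joined. N6-N1 forms, and no drawn bond breaks. The product holds a five-membered ring of four nitrogens and one carbon, fused to the six-membered ring.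

The step drawn here, read from left to right, is an azide-tetrazole ring closure.

How would you estimate such a step with no computer at hand? Follow the forecaster. The forecaster reasoned that N6 would attack N1 with its lone pair while the azide chain bends. It expected the nitrophenyl group to draw electron density from N6 and to push the barrier up. The forecaster judged that the whole step would be close to thermoneutral. It concluded that the transition state should be central, and that N6-N1 would be partly formed there. It guessed one figure for the barrier and one for the length of N6-N1 at that point.

Now open the calculation. Unless something else is named, an energy here is an electronic energy at M06-2X/def2-TZVP on geometries from B3LYP-D3(BJ)/def2-SVP in the gas phase and a barrier is counted from the minimum at the reactant end of the path. Is there a saddle point to speak of? Yes: the transition state has a single imaginary frequency of 262i cm-1. Along the path the bonds change in one stage. How high is the pass? The climb comes out as a barrier that comes to 23.4 kcal/mol above the minimum at the reactant end of the path, in electronic energy at M06-2X/def2-TZVP//B3LYP-D3(BJ)/def2-SVP in the gas phase. The blind forecast of 24.0 kcal/mol for the barrier in electronic energy above the minimum at the reactant end of the path at M06-2X/def2-TZVP//B3LYP-D3(BJ)/def2-SVP in the gas phase proved 0.6 kcal/mol too high, which counts as a hit. And the balance of the whole step? Here you find a -2.1 kcal/mol reaction energy between the minima at the two ends of the path, in electronic energy at M06-2X/def2-TZVP//B3LYP-D3(BJ)/def2-SVP in the gas phase.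

Now the new bond. How close have the two nitrogens come at the top of the pass? The optimised structure has N6-N1 at 1.98 Å at the transition state. The forecast of 2.00 Å for N6-N1 proved 0.02 Å too long, which counts as a hit. The closed ring carries N6-N1 at 1.35 Å at the product end of the path.

Next, the electrons. Bond orders are Wiberg bond orders in the IAO basis and charges are IAO charges, at B3LYP-D3(BJ)/def2-SVP. Which atoms do you watch? Start with the two ends of the bond that forms. The ring nitrogen carries a charge of -0.31 e on N6 at the reactant end of the path and a charge of -0.17 e on N6 at the transition state. The end of the chain has a charge of -0.13 e on N1 at the reactant end of the path and a charge of -0.07 e on N1 at the transition state.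

How far have the bonds come by then? At the top of the pass you meet a bond order of 0.45 for N6-N1, a bond order of 1.19 for C7-N2 and a bond order of 2.10 for N9-N1. N6-N1 stands at 37% of its change in bond order. That brings us to the look of the transition state: the blind forecast that the transition state would be central does not hold: the transition state is early.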